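`[H]/N=[C:1](/N)[N:2](N)C[CH:6]=[O:8]>>[H]/N=[C:1](/N)[O:8][C@H:6]1C[N:2]1N`

Which atom of the aldehyde group is most negative at the transition state of the three places along the path? The starting material `[H]/N=[C:1](/N)[N:2](N)C[CH:6]=[O:8]` is drawn as a guanidine whose substituted nitrogen bears an amino group and a methylene arm ending in an aldehyde. The product `[H]/N=[C:1](/N)[O:8][C@H:6]1C[N:2]1N` is drawn with a three-membered ring that holds one nitrogen, and with the amidine carbon bound through oxygen. N2-C6 forms, C1-O8 forms, N2-C1 breaks.

In e, and in the order reactant end of the path, transition state, product end, the labelled atoms bear these IAO charges, at B3LYP-D3(BJ)/def2-SVP: C6 0.27, 0.21, 0.16; O8 -0.37, -0.56, -0.35; C1 0.33, 0.40, 0.43; N2 -0.13, -0.05, -0.22. O8 is the carbonyl oxygen of the aldehyde, drawn next to C6 in the starting material and between two carbons in the product, and O8 is more negative at the transition state than at either end of the path: by 0.19 e than at the reactant end, by 0.21 e than at the product end.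

Bond by bond, the Wiberg order (IAO basis, at B3LYP-D3(BJ)/def2-SVP) at the reactant end of the path, the transition state, the product end: N2-C6 0.02, 0.83, 0.96; C1-O8 0.00, 0.42, 0.98; N2-C1 1.07, 0.52, 0.00; C6-O8 1.92, 1.14, 0.96. N2 is the guanidine nitrogen that bears the amino group, C6 is the aldehyde carbon, and the bond between them closes the small ring of the product; of the bonds that form or break, N2-C6, which forms, has come furthest at the transition state, 86% of its change in bond order, and C1-O8, which forms, least, 42%. Over the bonds that form or break (N2-C6, C1-O8 and N2-C1), and not over those that only change their order, the synchronicity at the transition state comes to 0.78; at 1 all of them would have gone through the same share of their change in bond order. In the mode that belongs to the single imaginary frequency of 479i cm-1 at the transition state, C1-O8 has the largest share of the stretching of the three forming and breaking bonds: 59%.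

The reacting atoms C1, N2, C6 and O8 make up a ring of four atoms at the transition state, and O8 is the end of two of the changing bonds. The Wiberg orders of an atom's own changing bonds, summed at the reactant end of the path, then at the transition state, then at the product end: O8 (C1-O8 and C6-O8): 1.92, 1.56, 1.94, with its lowest value at the transition state. Where a labelled atom with two or more changing bonds is more negative at the transition state than at either end of the path, the sum of these bonds' orders is lowest at the transition state, by 0.10 or more against both ends, in 95 of every 100 such atoms in the steps computed for this set as this one was, neither lowest nor highest by that much in 5, and highest in 0; O8 belongs to the 95 with the lowest sum at the transition state.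

For the transfer of the amidine carbon C1 from nitrogen to oxygen, the calculation gives a barrier in electronic energy above the minimum at the reactant end of the path at ωB97M-V/def2-TZVP//B3LYP-D3(BJ)/def2-SVP in the gas phase that comes to 68.4 kcal/mol.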